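In `[BH3-:6][NH3+:1].Brc1ccc([C:3](C2CC2)=[O:5])cc1>>[BH2:6][NH2:1].Brc1ccc([C@@H:3](C2CC2)[OH:5])cc1`, two bonds have to be made and two broken: H1-O5 and H6-C3 form, H1-N1 and B6-H6 break. As drawn, from left to right, this step is a transfer of two hydrogens from an amine borane to a carbonyl group. The molecule that gives up the hydrogens, `[BH3-:6][NH3+:1]`, is ammonia borane. B6 and N1 are joined by a single bond, and the drawing places a formal negative charge on B6 and a formal positive charge on N1. Each of these two atoms carries three hydrogens; H6 is one of those on B6, and H1 is one of those on N1. The remaining two hydrogens on each atom stay in place. The molecule that takes up H6 and H1, `Brc1ccc([C:3](C2CC2)=[O:5])cc1`, is a ketone. Its carbonyl carbon C3 is double-bonded to O5 and has two carbon neighbours, one in a cyclopropyl ring and one in a benzene ring. The cyclopropyl ring has three carbons and the benzene ring six, and bromine stands on the benzene ring para to the carbonyl group. Neither C3 nor O5 carries a hydrogen in this molecule. H6 crosses from B6 to C3, H1 crosses from N1 to O5, and C3-O5 drops to a single bond. The new alcohol, `Brc1ccc([C@@H:3](C2CC2)[OH:5])cc1`, has C3 bearing the former H6 and O5 bearing the former H1, with one configuration drawn at C3. The other product, `[BH2:6][NH2:1]`, is aminoborane, with two hydrogens on B6, two on N1 and no formal charge on either atom. The bromine and both rings stay as drawn. The geometries come from B3LYP-D3(BJ)/def2-SVP; the barriers, electronic energies in the gas phase, count from the separated molecules. This step's barrier reads 3.3 kcal/mol at B3LYP-D3(BJ)/def2-SVP and 8.3 kcal/mol at ωB97M-V/def2-TZVP, a move by +5.0 kcal/mol. For that change the class's median is +5.4 kcal/mol over 34 steps computed alike; eight of ten lie between +5.1 kcal/mol and +6.3 kcal/mol; this step lies under the lower end of that span. The barrier at B3LYP-D3(BJ)/def2-SVP with the class's median added came within 0.9 kcal/mol of the barrier at ωB97M-V/def2-TZVP in eight of ten or more of these steps: allow for as much on a next step of the class. For this step too the sum came within the allowance: 8.7 kcal/mol, 0.4 kcal/mol from its barrier at ωB97M-V/def2-TZVP.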